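In `CC/[N:2]=[C:8](\C)[N:4](C)[C:5](=O)C(C)C>>CC[N:2](/[C:8](C)=[N:4]/C)[C:5](=O)C(C)C` one bond has to be made and one has to be broken: C5-N2 forms and C5-N4 breaks. As drawn, from left to right, this step is a 1,3-shift of an acyl group between the two nitrogens of an amidine. The reactant `CC/[N:2]=[C:8](\C)[N:4](C)[C:5](=O)C(C)C` is an acylated amidine whose central carbon, C8, carries a methyl group and stands between the two nitrogens. N2 bears an ethyl group, is joined to C8 by the drawn double bond, and carries no acyl group. N4 has three single bonds, to a methyl group, to C8 and to the carbonyl carbon C5. C5 carries the carbonyl oxygen and an isopropyl group, and its bonds to these two substituents stay as drawn on both sides of the reaction. The atoms C5, N4, C8 and N2 form an open chain in the reactant, with C5 at one end and N2 at the other. The group that changes its nitrogen is the whole isobutyryl group, attached through C5. Alongside the exchange at C5, the amidine's own bonds are redrawn: N4-C8 rises to a double bond and C8-N2 drops to a single bond. The product `CC[N:2]([C:5](=O)C(C)C)/[C:8](C)=[N:4]/C` is an isomer of the reactant and is also open-chain. What is new in it is the amide link at N2, which now bears the ethyl group, C8 and C5, and the double bond at N4, which now bears only its methyl group and C8. Electronic energies in the gas phase, barriers from the reactant at its lowest located minimum; both levels on geometries from B3LYP-D3(BJ)/def2-SVP. At B3LYP/def2-SVP this step's barrier is 28.0 kcal/mol, at B3LYP-D3(BJ)/def2-SVP 27.7 kcal/mol: a move by -0.3 kcal/mol. The 30 steps of its class computed alike show +0.1 kcal/mol in the median for that change, eight of ten between -0.8 kcal/mol and +0.7 kcal/mol: this step lies inside that span. Between B3LYP/def2-SVP and B3LYP-D3(BJ)/def2-SVP the class's median move is small, +0.1 kcal/mol: on a next step of this class computed alike it is the allowance that counts: 0.9 kcal/mol around the barrier at B3LYP/def2-SVP with the median added, as in eight of ten or more of these steps. Held against this step: the sum, 28.1 kcal/mol, lies 0.4 kcal/mol from the barrier at B3LYP-D3(BJ)/def2-SVP, 27.7 kcal/mol: inside the allowance.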